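Which way round does this azide add across the alkene with the two cyano groups?

Good question, and it is best to begin with what the drawing tells you, before any energy comes in. The azide is `CC[N:8]=[N+:2]=[N-:6]`: an ethyl group sits on N8, N2 in the middle carries the formal positive charge, and N6 at the terminal position carries the formal negative charge and has no substituent. The alkene is `N#C[C:1](C#N)=[CH2:7]`: C1 bears both cyano groups, and C7 is a methylene end joined to C1 by the double bond. Each end of the azide can meet each end of the alkene, so two different rings can be drawn.

Let us name the two paths. On the substituted carbon at substituted nitrogen path, N8-C1 forms and N6-C7 forms. Its product is `CC[N:8]1[N:2]=[N:6][CH2:7][C:1]1(C#N)C#N`, with C1 and its two cyano groups bonded to the ethyl-bearing N8. On the substituted carbon at terminal nitrogen path, N8-C7 forms and N6-C1 forms. Its product is `CC[N:8]1[CH2:7][C:1](C#N)(C#N)[N:6]=[N:2]1`, with the methylene carbon C7 on N8 and C1 on N6. Each product holds a five-membered ring of N8, N2, N6, C7 and C1, and in each the bond between C1 and C7 drops to a single bond, as does the bond between N8 and N2.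

What would one look for in the structures alone? The forecaster mistook N6 for the nucleophilic end, which in an azide is the substituted nitrogen, here N8. From that premise it reasoned, wrongly, that N8 would carry less density. The forecaster thought that the two cyano groups would pull density away from C7 and leave it the site most ready to accept electrons. Still taking N6 for the nucleophilic end, the forecaster argued that pairing N6 with C7 would give the better-aligned bond. The forecaster expected that the substituted carbon at substituted nitrogen path would have the lower barrier, and it guessed a size for the gap between the two.

Unless something else is named, barriers are counted from the separated molecules and given in electronic energy, in the gas phase, at ωB97M-V/def2-TZVP//B3LYP-D3(BJ)/def2-SVP. On the order of the two barriers, the blind forecast that the substituted carbon at substituted nitrogen path would have the lower barrier does not hold: the barrier in electronic energy above the separated molecules at ωB97M-V/def2-TZVP//B3LYP-D3(BJ)/def2-SVP in the gas phase on the substituted carbon at terminal nitrogen path, 12.1 kcal/mol, is lower than that on the substituted carbon at substituted nitrogen path, 15.9 kcal/mol. The blind forecast of 5.0 kcal/mol for the gap by which the substituted carbon at substituted nitrogen path would lie below the other, both barriers taken in electronic energy above the separated molecules at ωB97M-V/def2-TZVP//B3LYP-D3(BJ)/def2-SVP in the gas phase, came out 8.8 kcal/mol too large.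

Put in the calculation's terms, the substituted carbon at terminal nitrogen path is favoured over the substituted carbon at substituted nitrogen path, of the paths computed. Stated as a gap, the barrier in electronic energy above the separated molecules at ωB97M-V/def2-TZVP//B3LYP-D3(BJ)/def2-SVP in the gas phase of the substituted carbon at terminal nitrogen path lies 3.8 kcal/mol below that of the substituted carbon at substituted nitrogen path. For a look at how the gap hangs on the method, the barrier in electronic energy above the separated molecules at B3LYP-D3(BJ)/def2-SVP in the gas phase on the substituted carbon at terminal nitrogen path, 7.4 kcal/mol, is lower than that on the substituted carbon at substituted nitrogen path, 9.8 kcal/mol. On the product side, the reaction energy in electronic energy between the separate, relaxed molecules of the two sides at ωB97M-V/def2-TZVP//B3LYP-D3(BJ)/def2-SVP in the gas phase on the substituted carbon at substituted nitrogen path, -24.1 kcal/mol, is lower than that on the substituted carbon at terminal nitrogen path, -22.7 kcal/mol.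

Now walk along each path to its saddle point, where the reacting atoms form a ring of five atoms. The bond orders are of Wiberg's kind, in the IAO basis and the charges are IAO charges, at B3LYP-D3(BJ)/def2-SVP. One optimised structure shows lengths of 2.26 Å for N8-C1 and 1.89 Å for N6-C7 at the transition state of the substituted carbon at substituted nitrogen path, and at the transition state of the substituted carbon at substituted nitrogen path, N8-C1 is less advanced than N6-C7. The other path's saddle point shows lengths of 1.90 Å for N8-C7 and 2.47 Å for N6-C1 at the transition state of the substituted carbon at terminal nitrogen path, and N8-C7 is further along than N6-C1 at the transition state of the substituted carbon at terminal nitrogen path. Look at the drawn atoms again: N6-C7 and N8-C7 both end on the methylene carbon. As for the position along the path, the transition state is early in both paths.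

Next come the charges at these two saddle points, atom by atom. For the ethyl-bearing nitrogen, the charge on N8 at the transition state of the substituted carbon at substituted nitrogen path, -0.15 e, and that at the transition state of the substituted carbon at terminal nitrogen path, -0.15 e, are about the same. Turning to the terminal nitrogen, the charge on N6 at the transition state of the substituted carbon at terminal nitrogen path, -0.09 e, is more positive than that at the transition state of the substituted carbon at substituted nitrogen path, -0.15 e.

Does the charge on N6 at the transition state go along with the barrier here?

In this pair the lower barrier in electronic energy above the separated molecules at ωB97M-V/def2-TZVP//B3LYP-D3(BJ)/def2-SVP in the gas phase goes with the less negative charge on N6 at the transition state.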